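At the reactant end of the path the two partners are separate molecules, and every bond stands as drawn on the left of the reaction: `[N-:8]=[N+:2]=[O:6].N#CC[C:3]1=[CH:5]CCCC1>>N#CC[C@@:3]12CCCC[C@@H:5]1[N:8]=[N:2][O:6]2`. The step drawn here, read from left to right, is a 1,3-dipolar cycloaddition of nitrous oxide to an alkene. The first partner is a chain of three heavy atoms, with N8 at one end, N2 in the centre and O6 at the other end; N8 carries the formal negative charge and N2 the formal positive charge. The second partner is a six-membered carbocycle with one double bond, C3-C5. C3 bears the cyanomethyl group and has no hydrogen, while C5 bears one hydrogen. On the right of the reaction all these atoms belong to one molecule. Two bonds form: O6-C3 joins the oxygen end of the chain to the substituted alkene carbon, and N8-C5 joins the nitrogen end to the carbon that bears the hydrogen. C3-C5 drops to a single bond, and O6-N2 drops to a single bond as well. The drawn product holds a new five-membered ring containing two nitrogens and one oxygen, and this ring shares one edge with the six-membered carbocycle. The cyanomethyl group is drawn alike on both sides.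

Two conventions apply from here on. Energies are given in electronic energy at B3LYP-D3(BJ)/def2-SVP in the gas phase and a barrier is counted from the complex of the two partners, unless something else is named. Further, bond orders are Wiberg bond orders in the IAO basis. The pairs of atoms to watch along the path are O6 with C3 and N8 with C5. In the calculation, at 1% of the stretch of the path in which the bonds change, the electronic energy at B3LYP-D3(BJ)/def2-SVP in the gas phase is 16.2 kcal/mol above the complex of the two partners, with O6-C3 at 2.46 Å (bond order 0.04), N8-C5 at 2.44 Å (0.06).

Where does the transition state lie? The transition state comes at 44% of the stretch of the path in which the bonds change. How far have the bond changes come there? Judged by how far the bond changes have come at the transition state, 40% on average (under 40% early, over 60% late), the transition state is central; the per cent of the stretch says where it lies on the way, which is another measure. How high does the transition state stand? The calculation gives a 29.4 kcal/mol barrier at B3LYP-D3(BJ)/def2-SVP in the gas phase, in electronic energy, above the complex of the two partners. Beside it stands a 33.4 kcal/mol barrier at ωB97M-V/def2-TZVP//B3LYP-D3(BJ)/def2-SVP in the gas phase, in electronic energy, above the complex of the two partners. The path has a single stage.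

The pairs O6 with C3 and N8 with C5 are the ones to look at once more. At 51% of the stretch of the path in which the bonds change, the electronic energy at B3LYP-D3(BJ)/def2-SVP in the gas phase is 29.0 kcal/mol above the complex of the two partners, with O6-C3 at 2.04 Å (bond order 0.38), N8-C5 at 1.94 Å (0.54). The point at 51% of that stretch is not the path's end: its energy stands 32.1 kcal/mol above the minimum at the product end of the path. The step carries a -3.1 kcal/mol reaction energy at B3LYP-D3(BJ)/def2-SVP in the gas phase, in electronic energy, between the minima at the two ends of the path.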